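Student: When acetaldehyde and ketene close up through both of their carbon-oxygen double bonds, what happens along the way, and how high is the hill?

Tutor: Let us begin with what the drawings show. The aldehyde `C[CH:1]=[O:9]` has C1 double-bonded to O9, and C1 also carries a methyl group and a hydrogen. The ketene `C=[C:8]=[O:5]` has C8 in the middle, double-bonded to O5 on one side and to a methylene end on the other. The product `C=[C:8]1[O:5][CH:1](C)[O:9]1` is a four-membered ring of two carbons and two oxygens, with the methylene end still double-bonded to C8 outside the ring. Two bonds form: C1-O5 forms, and O9-C8 forms. C1-O9 drops to a single bond, and C8-O5 drops to a single bond. Nothing breaks outright.

A forecaster who saw only these drawings worked out the following. The forecaster reasoned that C8 would be the electrophilic site, since its two neighbours should pull density away from it. It reasoned that O9 should act as a lone-pair donor, so that O9 would go onto C8 ahead of the other contact. The closure of O5 onto C1 was expected to come afterwards. The forecaster judged that the gas phase would not support a separated pair of charges, so it expected a single passage over one saddle. The forecaster thought that the small ring and the loss of two pi bonds should make the step costly. It expected the saddle to sit midway along the changes.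

Now we walk the path itself, and two conventions are needed. On the energies: barriers are counted from the complex of the two partners; unless something else is named they are given in electronic energy, in the gas phase, at B3LYP-D3(BJ)/def2-SVP. On the bonds: by bond order is meant the Wiberg bond order in the IAO basis, by charge the IAO charge.

Look at the two oxygen-to-carbon contacts near the reactant end: at 26% of the stretch of the path in which the bonds change the electronic energy at B3LYP-D3(BJ)/def2-SVP in the gas phase is 22.5 kcal/mol above the complex of the two partners, with C1-O5 at 2.40 Å (bond order 0.03), O9-C8 at 1.83 Å (0.32).

Next, where is the top? The transition state comes at 64% of the stretch of the path in which the bonds change. The summit amounts to a 41.8 kcal/mol barrier in electronic energy above the complex of the two partners at B3LYP-D3(BJ)/def2-SVP in the gas phase. On the same geometries the second method yields a 43.4 kcal/mol barrier in electronic energy above the complex of the two partners at ωB97M-V/def2-TZVP//B3LYP-D3(BJ)/def2-SVP in the gas phase. As for the height, the blind forecast of 36.0 kcal/mol for the barrier in electronic energy above the complex of the two partners at B3LYP-D3(BJ)/def2-SVP in the gas phase lies 5.8 kcal/mol under the calculated value. Concerning the place of the summit, the blind forecast that the transition state would be central does not hold: judged by how far the bond changes have come, the transition state is late.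

Which of the two new bonds stands where at that summit? O9-C8 is further along than C1-O5 at the transition state. The sequence over the whole stretch: the blind forecast that O9-C8 would change before C1-O5 along the path holds: along the path O9-C8 changes before C1-O5.

Now go to the product end and look at the same two contacts again: at 96% of the stretch of the path in which the bonds change the electronic energy at B3LYP-D3(BJ)/def2-SVP in the gas phase is 23.7 kcal/mol above the complex of the two partners, with C1-O5 at 1.65 Å (bond order 0.82), O9-C8 at 1.37 Å (0.99).

What remains is the number of stages between the two ends. The blind forecast that the path would run in one stage holds: the path has a single stage.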